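What does the drawing itself commit to? Start there, and take nothing else as given: `[CH:1]#[N+:2][CH2-:4].CCC[C:9]#[C:3]C>>CCC[C:9]1=[C:3](C)[CH:1]=[N:2][CH2:4]1`.

In `[CH:1]#[N+:2][CH2-:4]` the chain has three atoms. C1 carries one hydrogen and is triply bonded to N2, which has a formal positive charge. On the other side of N2 sits C4, a methylene end with a formal negative charge. Both reacting carbons of this partner are neighbours of N2, and neither bears any group beyond its hydrogens.

In `C[C:3]#[C:9]CCC` the reacting atoms are the two carbons of the triple bond. C3 carries a methyl group and C9 a propyl group, so the two ends of this partner differ, and the labels tell which end meets which: C1 bonds to C3, and C4 bonds to C9. Two bonds form, C1-C3 and C4-C9.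

The product `CCC[C:9]1=[C:3](C)[CH:1]=[N:2][CH2:4]1` holds a five-membered ring with one nitrogen in it. On that ring the methyl group is still on C3 and the propyl group on C9, C1 keeps its one hydrogen, and C4 keeps its two. C3 and C9 are drawn there with a double bond between them, and so are C1 and N2.

As drawn, from left to right, this step is a 1,3-dipolar cycloaddition of a nitrile ylide to an alkyne.

The drawing stops there. The path has to come from the calculation. In the calculation, the path has a single stage.

Where on that path does the transition state lie? The transition state comes at 26% of the stretch of the path in which the bonds change.

A place on the way is one measure, and the bonds are another. For these, the bond orders are of Wiberg's kind, in the IAO basis. How far have the bond changes come at the transition state? Judged by how far the bond changes have come at the transition state, 20% on average (under 40% early, over 60% late), the transition state is early; the per cent of the stretch says where it lies on the way, which is another measure.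

Does C4-C9 outrun C1-C3 at that point, or the reverse? At the transition state, C4-C9 and C1-C3 are about equally far along.

Now the cost. For the energies, unless something else is named, an energy here is an electronic energy at B3LYP-D3(BJ)/def2-SVP in the gas phase, and a barrier is counted from the complex of the two partners. How high is the transition state? The calculation gives a barrier in electronic energy above the complex of the two partners at B3LYP-D3(BJ)/def2-SVP in the gas phase that comes to 14.9 kcal/mol. Beside it stands a barrier in electronic energy above the complex of the two partners at ωB97M-V/def2-TZVP//B3LYP-D3(BJ)/def2-SVP in the gas phase that comes to 16.1 kcal/mol.

Take C1 and C3 again, and C4 and C9: how far apart are they further along? 48% into the stretch of the path in which the bonds change, the electronic energy at B3LYP-D3(BJ)/def2-SVP in the gas phase stands at 6.3 kcal/mol above the complex of the two partners; C1-C3 is 2.21 Å long (bond order 0.50), C4-C9 is 2.17 Å long (0.53).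

Does one of C1-C3 and C4-C9 run on alone at any stage of the path, or do they go as a pair? Along the path C4-C9 and C1-C3 change together.

Where do C1-C3 and C4-C9 stand at the close of the stretch? 99% into the stretch of the path in which the bonds change, the electronic energy at B3LYP-D3(BJ)/def2-SVP in the gas phase stands at 67.1 kcal/mol below the complex of the two partners; C1-C3 is 1.58 Å long (bond order 1.03), C4-C9 is 1.61 Å long (0.97).

The point at 99% of that stretch is not the path's end: its energy stands 17.1 kcal/mol above the minimum at the product end of the path. For the whole step the calculation arrives at a reaction energy in electronic energy between the minima at the two ends of the path at B3LYP-D3(BJ)/def2-SVP in the gas phase that comes to -84.2 kcal/mol.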